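The two dienes differ at one position. In the methyl member the diene is `[CH2:2]=[CH:8][C:3](=[CH2:9])C`, in the fluoro member `[CH2:2]=[CH:8][C:3](=[CH2:9])F`, and both meet the same partner, `[CH2:7]=[C:1]1CC(=O)OC1=O`. In that partner C1 stands in a five-membered ring, joined to one carbonyl carbon and to a ring methylene, and carries the exocyclic methylene end C7. The varied group sits on C3. C3 gains no new bond itself, yet it is joined to C9, which does: two bonds form, C2-C7 and C9-C1, and the reacting atoms make a ring of six atoms on the endo path in both members. Across that ring, C8-C3 rises to a double bond, while C7-C1, C2-C8 and C3-C9 each drop to a single bond.

The forecaster reasoned that the barrier would be set mainly by how well the occupied orbital of the diene would interact with the empty orbital of the alkene in the anhydride. It reasoned that a methyl group on C3 would act as a plain donor and would raise that occupied orbital. The forecaster argued that the lone pairs of fluorine would give back a little density, but it reasoned that the strong inductive pull of fluorine would lower the orbital and leave a less nucleophilic diene. The forecaster expected the methyl member to have the lower barrier and put a figure on the gap.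

The level is ωB97M-V/def2-TZVP//B3LYP-D3(BJ)/def2-SVP in the gas phase and the energies are given in electronic energy, unless something else is named; a barrier is counted from the separated molecules. The blind forecast that the methyl member would have the lower barrier holds: the barrier in electronic energy above the separated molecules at ωB97M-V/def2-TZVP//B3LYP-D3(BJ)/def2-SVP in the gas phase for the fluoro member, 18.8 kcal/mol, is higher than that for the methyl member, 16.2 kcal/mol. On the size of the gap, the blind forecast of 2.0 kcal/mol for the gap by which the methyl member would lie below the other, both barriers taken in electronic energy above the separated molecules at ωB97M-V/def2-TZVP//B3LYP-D3(BJ)/def2-SVP in the gas phase, came out 0.6 kcal/mol too small, which counts as a hit. Stated from one member to the other, the barrier in electronic energy above the separated molecules at ωB97M-V/def2-TZVP//B3LYP-D3(BJ)/def2-SVP in the gas phase of the fluoro member lies 2.6 kcal/mol above that of the methyl member.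

The transition states can now be read bond by bond. C9 is bonded to C3, and the bond to ask about next is C9-C1. In the saddle-point geometries, C9-C1 at the transition state of the methyl member, 2.52 Å, is longer than C2-C7, 2.07 Å. Turning to the other diene, C9-C1 at the transition state of the fluoro member, 2.51 Å, is longer than C2-C7, 2.07 Å. How far each bond has come needs a measure, and the bond orders are of Wiberg's kind, in the IAO basis, at B3LYP-D3(BJ)/def2-SVP. At the transition state of the methyl member, C2-C7 is further along than C9-C1, and C2-C7 is further along than C9-C1 at the transition state of the fluoro member. Along the path, the transition state is early in both members. Setting the remaining descriptors side by side, the two members are about the same in the C2-C7 distance, the C9-C1 distance, the mean share of their change in bond order that the two forming bonds have made and the synchronicity, all at the transition state.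

Both products carry C1 as a spiro centre shared by the new six-membered ring and the anhydride ring, with the varied group on the double bond at C3. Between these products and their starting molecules, the reaction energy in electronic energy between the separate, relaxed molecules of the two sides at ωB97M-V/def2-TZVP//B3LYP-D3(BJ)/def2-SVP in the gas phase for the methyl member, -48.5 kcal/mol, is lower than that for the fluoro member, -46.1 kcal/mol. The method used for the geometries also supplies barriers of its own, and the barrier in electronic energy above the separated molecules at B3LYP-D3(BJ)/def2-SVP in the gas phase for the fluoro member, 11.7 kcal/mol, is higher than that for the methyl member, 8.5 kcal/mol.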